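Look at the drawn molecules, and begin with the atoms that will react. In `[CH:1]#[N+:2][NH-:6]`, C1 carries one hydrogen and is joined to N2, and N6 at the other end of the chain carries one hydrogen as well. Now take the allyl partner, `C=CCN1C(=O)[CH:5]=[CH:3]C1=O`. It is a five-membered imide ring with a carbon-carbon double bond in it. On that double bond, C3 and C5 each carry one hydrogen and one carbonyl carbon, and both carbonyl carbons lead to the imide nitrogen.

What happens to these atoms? You can follow it in `[CH:1]#[N+:2][NH-:6].C=CCN1C(=O)[CH:5]=[CH:3]C1=O>>C=CCN1C(=O)[C@H:5]2[CH:1]=[N:2][NH:6][C@H:3]2C1=O`. C1-C5 forms, N6-C3 forms, C1-N2 drops to a double bond, and C5-C3 drops to a single bond. The reacting atoms form a ring of five atoms at the transition state, and this holds for all four members.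

So what changes along the series? Only the group on the imide nitrogen. You have the allyl member above, then `O=C1[CH:5]=[CH:3]C(=O)N1C1CC1` for the cyclopropyl member, `CC(C)N1C(=O)[CH:5]=[CH:3]C1=O` for the isopropyl member and `COC(=O)CN1C(=O)[CH:5]=[CH:3]C1=O` for the (methoxycarbonyl)methyl member. That nitrogen stands two bonds from C3 and two bonds from C5, so the varied group sits on neither reacting carbon. You can sort the groups by the atom attached to the nitrogen. The allyl and (methoxycarbonyl)methyl groups attach through a methylene carbon. The cyclopropyl and isopropyl groups attach through a carbon that bears one hydrogen and two further carbons.

What might you predict from the drawings alone? The forecaster reasoned that a group pulling density from the imide nitrogen would leave the alkene poorer in electrons and would lower the barrier. The forecaster expected that the ester of the (methoxycarbonyl)methyl group would withdraw inductively and would give the lowest barrier. The forecaster judged that the allyl group would be mildly withdrawing and would come next. The forecaster reasoned that the bent bonds of the cyclopropyl ring would donate somewhat and would put that member above allyl. The forecaster expected that the two methyls of the isopropyl group would push the most density onto the imide and would give the highest barrier.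

Now we need energies, and one convention comes with them: energies are given in electronic energy at ωB97M-V/def2-TZVP//B3LYP-D3(BJ)/def2-SVP in the gas phase, unless something else is named, and a barrier is counted from the separated molecules. How high are the barriers, then? The blind forecast that the barriers would rise in the order the (methoxycarbonyl)methyl member, the allyl member, the cyclopropyl member and the isopropyl member holds as far as the calculation tells them apart: in rising order of the barrier in electronic energy above the separated molecules at ωB97M-V/def2-TZVP//B3LYP-D3(BJ)/def2-SVP in the gas phase: the (methoxycarbonyl)methyl member, -3.3 kcal/mol; the allyl member, -0.3 kcal/mol, and the cyclopropyl member, -0.1 kcal/mol, and the isopropyl member, 0.0 kcal/mol, about the same. Across the four members you have a range of 3.3 kcal/mol between the lowest and the highest value of the barrier in electronic energy above the separated molecules at ωB97M-V/def2-TZVP//B3LYP-D3(BJ)/def2-SVP in the gas phase in the series. Beside that stands a range of 4.6 kcal/mol between the lowest and the highest value of the barrier in electronic energy above the separated molecules at B3LYP-D3(BJ)/def2-SVP in the gas phase in the series.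

Does the reaction energy move from member to member? In rising order of the reaction energy in electronic energy between the separate, relaxed molecules of the two sides at ωB97M-V/def2-TZVP//B3LYP-D3(BJ)/def2-SVP in the gas phase: the cyclopropyl member, -70.9 kcal/mol, and the isopropyl member, -70.9 kcal/mol, and the (methoxycarbonyl)methyl member, -70.8 kcal/mol, and the allyl member, -70.6 kcal/mol, about the same.

Next, look at the forming bond C1-C5. How long is it at the transition state? In rising order of the length of C1-C5 at the transition state: the (methoxycarbonyl)methyl member, 2.24 Å; the allyl member, 2.32 Å, and the cyclopropyl member, 2.33 Å, and the isopropyl member, 2.33 Å, about the same.

How far have the two new bonds come? You need one definition here: by bond order is meant the Wiberg bond order in the IAO basis, by charge the IAO charge, at B3LYP-D3(BJ)/def2-SVP. Take the allyl member: C1-C5 stands at 24% of its change in bond order at the transition state of the allyl member, and N6-C3 stands at 21% of its change in bond order. C1-C5 and N6-C3 are about equally far along at the transition state of the allyl member. For the cyclopropyl member, C1-C5 stands at 24% of its change in bond order at the transition state of the cyclopropyl member, and N6-C3 stands at 21% of its change in bond order. C1-C5 and N6-C3 are about equally far along at the transition state of the cyclopropyl member. In the isopropyl member, C1-C5 stands at 25% of its change in bond order at the transition state of the isopropyl member, and N6-C3 stands at 22% of its change in bond order. C1-C5 and N6-C3 are about equally far along at the transition state of the isopropyl member. Now the remaining member: C1-C5 stands at 27% of its change in bond order at the transition state of the (methoxycarbonyl)methyl member, and N6-C3 stands at 20% of its change in bond order.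

Where on the path does the saddle point lie? The transition state is early in all four members.

One quantity remains: what charge sits on the reacting atoms there? The allyl member shows a charge of -0.20 e on C5 at the transition state of the allyl member and a charge of -0.18 e on C3. Its dipole end carries a charge of -0.33 e on N6 and a charge of -0.11 e on C1. Compare the (methoxycarbonyl)methyl member, with a charge of -0.19 e on C5 at the transition state of the (methoxycarbonyl)methyl member and a charge of -0.20 e on C3. On the other partner it has a charge of -0.32 e on N6 and a charge of -0.11 e on C1.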